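A five-membered carbon ring, `CO[C:7]1=[CH:2]C[CH:3]=[CH:8]1`, has two carbon-carbon double bonds and one methylene group. A methoxy group sits on C7. C2 is the direct neighbour of that carbon, while C3 is separated from it by C8, and the methylene group links C2 and C3. Each of C2 and C3 carries one hydrogen. The partner, `C1COC([CH:9]=[O:1])O1`, is an aldehyde: C9 carries a hydrogen, the doubly bonded O1 and a five-membered ring with two oxygen atoms.

The reaction as drawn is `CO[C:7]1=[CH:2]C[CH:3]=[CH:8]1.C1COC([CH:9]=[O:1])O1>>CO[C:7]1=[CH:8][C@@H:3]2C[C@H:2]1[O:1][C@H:9]2C1OCCO1`.

As drawn, from left to right, this step is a hetero-Diels-Alder reaction of a diene with a heterodienophile.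

Two bonds form, C3-C9 and C2-O1. C9-O1 drops to a single bond, C7-C2 drops to a single bond, C3-C8 drops to a single bond, and C8-C7 rises to a double bond. At the saddle point the reacting atoms form a ring of six atoms, and the transition state is exo.

How high is the barrier of this step, what reaction energy comes with it, and how far do these numbers differ from level to level? The saddle point and the minima on both sides were optimised at B3LYP-D3(BJ)/def2-SVP, and every other level here is a single point on those geometries. The level is B3LYP-D3(BJ)/def2-SVP in the gas phase, the energies are given in electronic energy and a barrier is counted from the separated molecules, unless something else is named. The calculation finds a barrier of 12.3 kcal/mol at B3LYP-D3(BJ)/def2-SVP in the gas phase, in electronic energy, above the separated molecules. Beside it stands a -14.2 kcal/mol reaction energy at B3LYP-D3(BJ)/def2-SVP in the gas phase, in electronic energy, between the separate, relaxed molecules of the two sides.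

What does B3LYP-D3(BJ)/6-31G(d) give for the step? On those geometries the answer is a barrier of 11.5 kcal/mol at B3LYP-D3(BJ)/6-31G(d)//B3LYP-D3(BJ)/def2-SVP in the gas phase, in electronic energy, above the separated molecules. The two sides of the reaction are separated by a -15.1 kcal/mol reaction energy at B3LYP-D3(BJ)/6-31G(d)//B3LYP-D3(BJ)/def2-SVP in the gas phase, in electronic energy, between the separate, relaxed molecules of the two sides. In electronic energy in the gas phase, the change from B3LYP-D3(BJ)/def2-SVP to B3LYP-D3(BJ)/6-31G(d)//B3LYP-D3(BJ)/def2-SVP moves the barrier, counted from the separated molecules, by 0.8 kcal/mol: the two values count as about the same.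

The next question goes to another functional: what comes out at M06-2X/def2-TZVP? For the saddle point there is a barrier of 19.3 kcal/mol at M06-2X/def2-TZVP//B3LYP-D3(BJ)/def2-SVP in the gas phase, in electronic energy, above the separated molecules. The product side comes with a -15.0 kcal/mol reaction energy at M06-2X/def2-TZVP//B3LYP-D3(BJ)/def2-SVP in the gas phase, in electronic energy, between the separate, relaxed molecules of the two sides. In electronic energy in the gas phase, the change from B3LYP-D3(BJ)/def2-SVP to M06-2X/def2-TZVP//B3LYP-D3(BJ)/def2-SVP raises the barrier, counted from the separated molecules, by 7.0 kcal/mol.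

And at ωB97M-V/def2-TZVP, what are the two numbers? On the same geometries the calculation yields a barrier of 18.2 kcal/mol at ωB97M-V/def2-TZVP//B3LYP-D3(BJ)/def2-SVP in the gas phase, in electronic energy, above the separated molecules. Alongside it stands a -16.3 kcal/mol reaction energy at ωB97M-V/def2-TZVP//B3LYP-D3(BJ)/def2-SVP in the gas phase, in electronic energy, between the separate, relaxed molecules of the two sides. In electronic energy in the gas phase, the change from B3LYP-D3(BJ)/def2-SVP to ωB97M-V/def2-TZVP//B3LYP-D3(BJ)/def2-SVP raises the barrier, counted from the separated molecules, by 5.9 kcal/mol.

One level remains open, ωB97X-D/def2-TZVP: what does it give for the same step? The saddle point now comes out with a barrier of 20.0 kcal/mol at ωB97X-D/def2-TZVP//B3LYP-D3(BJ)/def2-SVP in the gas phase, in electronic energy, above the separated molecules. The two sides stand apart by a -13.5 kcal/mol reaction energy at ωB97X-D/def2-TZVP//B3LYP-D3(BJ)/def2-SVP in the gas phase, in electronic energy, between the separate, relaxed molecules of the two sides. In electronic energy in the gas phase, the change from B3LYP-D3(BJ)/def2-SVP to ωB97X-D/def2-TZVP//B3LYP-D3(BJ)/def2-SVP raises the barrier, counted from the separated molecules, by 7.7 kcal/mol.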